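What can be read off before any energy is known? The step as drawn for the difluoromethyl member is `C[Se@@:4](=[O:8])[C:5](C)(C)[CH2:2]CC(F)F>>C[Se:4][OH:8].C[C:5](C)=[CH:2]CC(F)F`. The other member of the pair starts from `C[Se@:4](=[O:8])[C:5](C)(C)[CH2:2]Cc1ccco1` and ends in `C[C:5](C)=[CH:2]Cc1ccco1`, with `C[Se:4][OH:8]` as the second product. Se4 carries a methyl group and O8, and it is bonded to C5. C5 carries two methyl groups and C2. C2 carries H2, a second hydrogen and a methylene carbon. H2-O8 forms, while H2-C2 and C5-Se4 break, C2-C5 rises to a double bond, and Se4-O8 drops to a single bond.

Where is the change? It sits on that methylene carbon, one atom beyond C2, which bears the difluoromethyl group in one member and the 2-furyl group in the other. Neither group stands on a reacting atom.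

What could a group placed there do? The forecaster reasoned that its influence would travel inductively along the chain. The forecaster pictured C2 as somewhat carbanion-like at the transition state. It reasoned that the difluoromethyl group should stabilize that negative character. The furan ring was thought to be weakly electron-withdrawing at best. The forecaster expected the difluoromethyl member to have the lower barrier, and it guessed a size for the gap.

The setting, unless another is named: electronic energy, ωB97M-V/def2-TZVP//B3LYP-D3(BJ)/def2-SVP, the gas phase, with a barrier measured from the reactant at its lowest located minimum. On the ordering of the pair, the blind forecast that the difluoromethyl member would have the lower barrier holds: the barrier in electronic energy above the reactant at its lowest located minimum at ωB97M-V/def2-TZVP//B3LYP-D3(BJ)/def2-SVP in the gas phase for the 2-furyl member, 25.4 kcal/mol, is higher than that for the difluoromethyl member, 23.7 kcal/mol. The size of the gap is the second matter: the blind forecast of 1.5 kcal/mol for the gap by which the difluoromethyl member would lie below the other, both barriers taken in electronic energy above the reactant at its lowest located minimum at ωB97M-V/def2-TZVP//B3LYP-D3(BJ)/def2-SVP in the gas phase, came out 0.2 kcal/mol too small, which counts as a hit. Read from one member to the other, the barrier in electronic energy above the reactant at its lowest located minimum at ωB97M-V/def2-TZVP//B3LYP-D3(BJ)/def2-SVP in the gas phase of the 2-furyl member lies 1.7 kcal/mol above that of the difluoromethyl member.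

Next come the saddle points, and what must be known there is how each bond stands. Bond orders are Wiberg bond orders in the IAO basis and charges are IAO charges, at B3LYP-D3(BJ)/def2-SVP. C2 is the reacting atom next to the changed methylene carbon, with H2 on it. How do H2-C2 and H2-O8 compare? H2-C2 and H2-O8 are about equally far along at the transition state of the difluoromethyl member. The same question goes to the other member: H2-C2 and H2-O8 are about equally far along at the transition state of the 2-furyl member.

Where on the path does the saddle point sit? The transition state is central in both members. How far have the three forming and breaking bonds come between them, what charges do the reacting atoms carry, and how evenly do the bonds change? The two members are about the same in the mean share of their change in bond order that the three forming and breaking bonds have made, the charge on H2, the charge on C2, the charge on C5, the charge on Se4, the charge on O8 and the synchronicity, all at the transition state.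

Where does each step end? The reaction energy in electronic energy between the separate, relaxed molecules of the two sides at ωB97M-V/def2-TZVP//B3LYP-D3(BJ)/def2-SVP in the gas phase for the difluoromethyl member, -0.2 kcal/mol, is lower than that for the 2-furyl member, 1.9 kcal/mol.

One check remains: how do the two barriers look at the level that supplied the geometries? The barrier in electronic energy above the reactant at its lowest located minimum at B3LYP-D3(BJ)/def2-SVP in the gas phase for the difluoromethyl member, 17.1 kcal/mol, and that for the 2-furyl member, 18.0 kcal/mol, are about the same.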